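I start with the drawing: `COC(=O)[N:4]=[N+:2]=[N-:5].CCCC[C:1]#[CH:9]>>CCCC[c:1]1[n:4](C(=O)OC)[n:2][n:5][cH:9]1`. N4 carries the ester group, N2 is the central nitrogen, and N5 is the terminal nitrogen with no group on it. On the alkyne, C1 carries the butyl chain and C9 carries one hydrogen. So N4-C1 forms and N5-C9 forms. The product has a five-membered ring made of C1, N4, N2, N5 and C9, with the butyl chain and the ester group on neighbouring ring atoms.

As drawn, from left to right, this step is a 1,3-dipolar cycloaddition of an azide to an alkyne.

Now I pin down the structures behind the energies. The saddle point and the minima on both sides were optimised at B3LYP-D3(BJ)/def2-SVP, and every other level is a single point on those geometries. At the saddle point the reacting atoms form a ring of five atoms. Three questions are open. How high is the barrier at each level? How far does each level stand from the geometry's own level? What does the dispersion term do?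

I need a convention before any energy: unless something else is named, an energy here is an electronic energy at B3LYP-D3(BJ)/def2-SVP in the gas phase and a barrier is counted from the separated molecules. I begin at the geometry's own level, where the calculation arrives at a barrier of 13.4 kcal/mol in electronic energy above the separated molecules at B3LYP-D3(BJ)/def2-SVP in the gas phase. Next I keep the basis set and remove the dispersion term. That level comes with a barrier of 18.5 kcal/mol in electronic energy above the separated molecules at B3LYP/def2-SVP//B3LYP-D3(BJ)/def2-SVP in the gas phase. Now I change the basis set and leave the dispersion term off. Here I find a barrier of 16.6 kcal/mol in electronic energy above the separated molecules at B3LYP/6-31G(d)//B3LYP-D3(BJ)/def2-SVP in the gas phase. Last comes a different functional on a different basis set. The computed value there is a barrier of 23.0 kcal/mol in electronic energy above the separated molecules at M06-2X/def2-TZVP//B3LYP-D3(BJ)/def2-SVP in the gas phase.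

I move to the other end of the path, the product against the separated reactants. I start with a reaction energy that comes to -68.3 kcal/mol in electronic energy between the separate, relaxed molecules of the two sides at B3LYP-D3(BJ)/def2-SVP in the gas phase. Next I write down a reaction energy that comes to -61.4 kcal/mol in electronic energy between the separate, relaxed molecules of the two sides at B3LYP/def2-SVP//B3LYP-D3(BJ)/def2-SVP in the gas phase. Then I have a reaction energy that comes to -63.5 kcal/mol in electronic energy between the separate, relaxed molecules of the two sides at B3LYP/6-31G(d)//B3LYP-D3(BJ)/def2-SVP in the gas phase. I close this round with a reaction energy that comes to -63.2 kcal/mol in electronic energy between the separate, relaxed molecules of the two sides at M06-2X/def2-TZVP//B3LYP-D3(BJ)/def2-SVP in the gas phase.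

Back to the barrier, for the shifts, in the same order. The dispersion term comes up now. At B3LYP-D3(BJ)/def2-SVP, in electronic energy, the D3(BJ) dispersion term lowers the barrier, counted from the separated molecules, by 5.1 kcal/mol. I take the change of basis set next. Set against B3LYP-D3(BJ)/def2-SVP, B3LYP/6-31G(d)//B3LYP-D3(BJ)/def2-SVP raises the barrier, counted from the separated molecules, by 3.2 kcal/mol (this shift includes the effect of dropping the dispersion correction); both barriers are in electronic energy in the gas phase. One level remains. Set against B3LYP-D3(BJ)/def2-SVP, M06-2X/def2-TZVP//B3LYP-D3(BJ)/def2-SVP raises the barrier, counted from the separated molecules, by 9.6 kcal/mol; both barriers are in electronic energy in the gas phase.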